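How much does the barrier of this step depend on the kind of calculation, and what margin do I allow on a next step of its class?

Start with the groups on the reacting atoms in the reaction as drawn: `FC(F)(F)c1cccc([N:9]=[N+:6]=[N-:8])c1.C[C:1]#[C:4]Br>>C[c:1]1[n:8][n:6][n:9](-c2cccc(C(F)(F)F)c2)[c:4]1Br`. As drawn, from left to right, this step is a 1,3-dipolar cycloaddition of an azide to an alkyne.

On the left stands an aryl azide, a chain of three nitrogens attached to a benzene ring. N9 is the nitrogen bonded to that ring. N6 is the central nitrogen, with the formal positive charge. N8 is the terminal nitrogen, with the formal negative charge and no substituent. The benzene ring also bears a trifluoromethyl group, meta to the azide: one ring carbon lies between the two substituted carbons.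

The partner is bromopropyne, a chain of three carbons with a triple bond between C1 and C4. C1 bears a methyl group and C4 bears a bromine atom. Neither alkyne carbon carries a hydrogen.

Two bonds form between the molecules. N9-C4 forms between the nitrogen that bears the aryl group and the carbon that bears the bromine. N8-C1 forms between the terminal nitrogen and the carbon that bears the methyl group. Every atom of the two reactants stays in the one product.

The product `C[c:1]1[n:8][n:6][n:9](-c2cccc(C(F)(F)F)c2)[c:4]1Br` is new by its five-membered ring of three nitrogens and two carbons. The triple bond C4-C1 and the double bond N6-N8 are now drawn as bonds of that ring, and the formal charges of the azide are gone. N9 bears the aryl group, C4 the bromine and C1 the methyl group.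

The geometries come from B3LYP-D3(BJ)/def2-SVP; the barriers, electronic energies in the gas phase, count from the separated molecules. At B3LYP-D3(BJ)/def2-SVP this step's barrier is 15.3 kcal/mol, at B3LYP-D3(BJ)/def2-TZVP 18.4 kcal/mol: a move by +3.1 kcal/mol. The class's own record, 125 steps computed alike: a median move of +3.6 kcal/mol, eight of ten from +3.0 kcal/mol to +4.8 kcal/mol: this step lies inside that span. Add the class's median to a barrier at B3LYP-D3(BJ)/def2-SVP: in eight of ten or more of these steps the sum lay within 1.2 kcal/mol of the barrier at B3LYP-D3(BJ)/def2-TZVP; on a next step of the class allow for as much. On this step itself 15.3 kcal/mol with the median added gives 18.9 kcal/mol, 0.5 kcal/mol from the 18.4 kcal/mol at B3LYP-D3(BJ)/def2-TZVP: within that allowance.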